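On seeing the two structures, the forecaster thought of a dipole closing onto a double bond in one kinetic step. What stands on the page is this: partner A is `[O-:2][N+:3]#[C:1]Br`, which bears C1, O2 and N3, and partner B is `O=C1[CH:8]=[CH:7]C(=O)C(Br)=C1`, which bears C7 and C8. In partner A a bromine sits on C1, which is triply bonded to N3, and N3 carries O2 with its formal negative charge. In partner B the atoms C7 and C8 are the two ends of a ring double bond, each next to a carbonyl carbon, while the other ring double bond carries a bromine. C1-C8 forms and O2-C7 forms, so a five-membered ring is closed onto the six-membered ring of partner B.

How high would the climb be? The forecaster reasoned that two carbonyl neighbours should leave the C7 and C8 double bond poor in electrons. It reasoned that the bromine on the other double bond would drain further density, and that the bromine-free bond should be the more reactive site. The forecaster judged that the bromine on C1 should sharpen that carbon as an electrophile, and that the oxygen end would still serve as a nucleophile. The interplay was expected to work in both directions, and the forecaster concluded that the barrier would lie below that of a plain alkene.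

How long would the two new bonds be at the saddle point? The forecaster argued that the carbon end of the dipole should carry the larger coefficient and make the stronger bond. The oxygen was expected to close later. The forecaster therefore expected C1-C8 to be the shorter of the two contacts.

Where on the path would the saddle point lie? The forecaster reasoned that trading two pi bonds for two sigma bonds should release much energy. With the barrier it had in mind, the forecaster expected a transition state that looks like the reactants.

Now each question needs its number. What has to be known before anything else is the geometry of the five-atom ring of reacting atoms. The optimised saddle point has a C1-C8 distance of 2.21 Å at the transition state. On this carbon-carbon contact, the forecast of 2.20 Å for C1-C8 was 0.01 Å too short, which counts as a hit. The other contact is then asked about, and the same structure shows an O2-C7 distance of 2.31 Å. The forecast of 2.45 Å for O2-C7 was 0.14 Å too long, which counts as a hit.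

Before an energy can be read, its convention has to be fixed: energies are given in electronic energy with zero-point energy at M06-2X/def2-TZVP//B3LYP-D3(BJ)/def2-SVP in the gas phase, unless something else is named, and a barrier is counted from the separated molecules. The products lie at a reaction energy in electronic energy with zero-point energy between the separate, relaxed molecules of the two sides at M06-2X/def2-TZVP//B3LYP-D3(BJ)/def2-SVP in the gas phase that comes to -39.7 kcal/mol. The climb comes out as an 11.1 kcal/mol barrier in electronic energy with zero-point energy above the separated molecules at M06-2X/def2-TZVP//B3LYP-D3(BJ)/def2-SVP in the gas phase. For this height, the blind forecast of 10.0 kcal/mol for the barrier in electronic energy with zero-point energy above the separated molecules at M06-2X/def2-TZVP//B3LYP-D3(BJ)/def2-SVP in the gas phase was 1.1 kcal/mol too low, which counts as a hit.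

The remaining question is how far the bonding has come at the saddle point, and a length alone leaves that open. A measure must be named: the charges are IAO charges and the bond orders are of Wiberg's kind, in the IAO basis, at B3LYP-D3(BJ)/def2-SVP. By that measure C1-C8 stands at 29% of its change in bond order at the transition state, and O2-C7 stands at 23% of its change in bond order. Over the pair, the two forming bonds have made 26% of their change in bond order on average. As to the place of the saddle point on the path, the blind forecast that the transition state would be early holds: this is an early transition state.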